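`CC[B:5](CC)[CH2:1][C:9](C1CC1)=[O:7]`

I start with what sits around the reacting atoms. Boron B5 carries two ethyl groups and is bonded to the methylene carbon C1. C1 is joined to the carbonyl carbon C9. C9 holds the carbonyl oxygen O7 and a cyclopropyl ring. The step as drawn is `CC[B:5](CC)[CH2:1][C:9](C1CC1)=[O:7]>>CC[B:5](CC)[O:7][C:9](C1CC1)=[CH2:1]`. The step drawn here, read from left to right, is a 1,3-shift of boron from carbon to oxygen in an alpha-boryl ketone.

I read the changes off the two sides. B5-O7 forms and B5-C1 breaks. C1-C9 rises to a double bond and C9-O7 drops to a single bond. That gives me the bonds to watch.

Now for what one would expect from these structures. The forecaster pictured a single concerted shift in which O7 would reach the empty orbital on boron. It reasoned that the B5-C1 bond would dissolve as the B5-O7 bond grew. The forecaster thought that the cyclic transition state would cost energy. It also thought that the Lewis acidity of boron and the donor power of the carbonyl oxygen would ease the shift. The forecaster concluded that these opposing effects would fix the height of the barrier. The forecaster reasoned that the new boron-oxygen bond would be much stronger than the boron-carbon bond it would replace. It thought that losing the carbon-oxygen double bond would give back part of that gain. The forecaster concluded that the step would release energy overall.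

I turn to the barrier, and I fix the convention first: unless the sentence names something else, read every energy as electronic energy at ωB97M-V/def2-TZVP on geometries from B3LYP-D3(BJ)/def2-SVP in the gas phase and every barrier as measured from the reactant at its lowest located minimum. The calculation finds a barrier of 7.1 kcal/mol at ωB97M-V/def2-TZVP//B3LYP-D3(BJ)/def2-SVP in the gas phase, in electronic energy, above the reactant at its lowest located minimum. The blind forecast of 22.0 kcal/mol for the barrier in electronic energy above the reactant at its lowest located minimum at ωB97M-V/def2-TZVP//B3LYP-D3(BJ)/def2-SVP in the gas phase was 14.9 kcal/mol too high.

I go on through the kinds of energy. Zero-point energy is the vibrational energy that a molecule keeps even in its lowest state. With that term in place, I write down a barrier of 6.8 kcal/mol at ωB97M-V/def2-TZVP//B3LYP-D3(BJ)/def2-SVP in the gas phase, in electronic energy with zero-point energy, above the reactant at its lowest located minimum. Enthalpy is next, and I take a barrier of 6.2 kcal/mol at ωB97M-V/def2-TZVP//B3LYP-D3(BJ)/def2-SVP in the gas phase, in enthalpy, above the reactant at its lowest located minimum. For free energy with harmonic modes, I have a barrier of 8.7 kcal/mol at ωB97M-V/def2-TZVP//B3LYP-D3(BJ)/def2-SVP in the gas phase, in free energy (harmonic, 1 atm), above the reactant at its lowest located minimum. Changing the standard state, I get a barrier of 8.7 kcal/mol at ωB97M-V/def2-TZVP//B3LYP-D3(BJ)/def2-SVP in the gas phase, in free energy (harmonic, 1 M), above the reactant at its lowest located minimum. Then I treat the low modes after Grimme and reach a barrier of 7.8 kcal/mol at ωB97M-V/def2-TZVP//B3LYP-D3(BJ)/def2-SVP in the gas phase, in free energy (low modes after Grimme, 1 atm), above the reactant at its lowest located minimum. Changing the standard state once again, I land on a barrier of 7.8 kcal/mol at ωB97M-V/def2-TZVP//B3LYP-D3(BJ)/def2-SVP in the gas phase, in free energy (low modes after Grimme, 1 M), above the reactant at its lowest located minimum.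

Last, I follow the step to its product. The step has a -15.3 kcal/mol reaction energy at ωB97M-V/def2-TZVP//B3LYP-D3(BJ)/def2-SVP in the gas phase, in electronic energy, between the minima at the two ends of the path. I also record a -16.5 kcal/mol reaction energy at B3LYP-D3(BJ)/def2-SVP in the gas phase, in electronic energy, between the minima at the two ends of the path. I count a -15.1 kcal/mol reaction energy at ωB97M-V/def2-TZVP//B3LYP-D3(BJ)/def2-SVP in the gas phase, in electronic energy, between the reactant and the product, each at its lowest located minimum. The blind forecast of -17.0 kcal/mol for the reaction energy in electronic energy between the reactant and the product, each at its lowest located minimum at ωB97M-V/def2-TZVP//B3LYP-D3(BJ)/def2-SVP in the gas phase was 1.9 kcal/mol too low, which counts as a hit.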